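Note to self, start with what hangs on the reacting atoms in `C[Si](C)(C)C[C@@H:6]1[CH2:1][O:5][C:2]1=O>>C[Si](C)(C)C[CH:6]=[C:2]=O.[CH2:1]=[O:5]`: C6 carries a trimethylsilylmethyl group and one hydrogen, C1 carries two hydrogens, and C2 carries the carbonyl oxygen. As drawn, from left to right, this step is a [2+2] cycloreversion of a beta-lactone to a ketene and a carbonyl compound. The left side is one molecule, `C[Si](C)(C)C[C@@H:6]1[CH2:1][O:5][C:2]1=O`, with a ring of four atoms, three carbons and one oxygen. In it, C6 is bonded to both C1 and C2, and O5 bridges C1 and C2. C6 is the one stereocentre of the drawing, and the silicon stands on the methylene next to C6, with three methyl groups of its own. The right side is two molecules. The ketene `C[Si](C)(C)C[CH:6]=[C:2]=O` has no stereocentre, and its chain ends in C2 and the carbonyl oxygen. Formaldehyde `[CH2:1]=[O:5]` is C1 and O5 with the two hydrogens of C1. C6-C1 breaks and O5-C2 breaks, and both are ring bonds. C6-C2 rises to a double bond, and C1-O5 rises to a double bond. Each new double bond joins two atoms that are already neighbours in the ring. Each reaction energy is taken between the separate, relaxed molecules of the two sides; all energies are electronic energies in the gas phase; only the level of the energy changes: the geometries are those of B3LYP-D3(BJ)/def2-SVP. From B3LYP-D3(BJ)/def2-SVP to B3LYP-D3(BJ)/def2-TZVP this step's reaction energy goes from 39.2 kcal/mol to 32.7 kcal/mol; that is a shift of -6.5 kcal/mol. In this class, with 167 steps counted, the median shift is -5.9 kcal/mol and eight of ten fall between -7.3 kcal/mol and -5.4 kcal/mol; this step, one of those counted, lies inside that span. As to a further step of the class, the class's rule gives its reaction energy at B3LYP-D3(BJ)/def2-TZVP as the one at B3LYP-D3(BJ)/def2-SVP less 5.9 kcal/mol, with a margin of 1.4 kcal/mol, that span's farthest reach from its median; the margin tells how well the one level can stand in for the other in this class, not how accurate either is. For this step the rule yields 39.2 kcal/mol less 5.9 kcal/mol, that is 33.3 kcal/mol, where B3LYP-D3(BJ)/def2-TZVP gives 32.7 kcal/mol, 0.6 kcal/mol away, inside the margin.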